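The forecaster could see the two structures, the bonds that change, the level and the medium; it could see no number of the calculation. The step as drawn is `CO[C:1]([CH:2]=[CH2:6])=[CH2:9].c1cncc(C[CH:3]=[O:5])c1>>CO[C:1]1=[CH:2][CH2:6][C@H:3](Cc2cccnc2)[O:5][CH2:9]1`. The step drawn here, read from left to right, is a hetero-Diels-Alder reaction of a diene with a heterodienophile. Partner A is `[CH2:6]=[CH:2][C:1](=[CH2:9])OC`, which bears C1, C2, C6 and C9, and partner B is `[O:5]=[CH:3]Cc1cccnc1`, which bears C3 and O5.

Start with what the drawing tells anyone who reads it. C1 carries the methoxy group, C3 carries the pyridylmethyl group, and O5 is the carbonyl oxygen. Two bonds form, C6-C3 and C9-O5, and a six-membered ring closes through C1, C2, C6, C3, O5 and C9. In that ring C2-C1 rises to a double bond, while C6-C2, C1-C9 and C3-O5 each drop to a single bond. The pyridine ring takes no part in these changes as drawn.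

From those drawings one would begin with the two new bonds. The forecaster reasoned that C3 would be the electrophilic end of the carbonyl and that C6 would act as a soft carbon nucleophile. It expected C6-C3 to be the more advanced bond at the transition state. The forecaster argued that O5 would be the harder, more electronegative end and that its lone pairs would repel the approaching C9. It expected C9-O5 to lag and to stay substantially longer. The forecaster guessed a length for each of the two.

For the barrier, the methoxy group on C1 should help by raising the frontier orbital of the diene. The aldehyde should be only a modest electrophile, and the pyridine ring should be too remote to help. The forecaster judged that this would be an ordinary uncatalysed reaction of a carbonyl group, and it guessed one figure for the enthalpy of activation. The forecaster concluded that the transition state would be central, since one bond should be shorter than the other and the reaction should give off a good deal of heat.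

Now to the optimised structures. The saddle point on this exo path has a single imaginary frequency of 610i cm-1, and the path has a single stage.

A synthetic chemist looks at the new bonds themselves. The carbon-carbon bond ends as C6-C3 at 1.53 Å at the product end of the path. The path carries it through C6-C3 at 1.97 Å at the transition state. The forecast of 2.05 Å for C6-C3 turned out 0.08 Å too long, which counts as a hit.

The carbon-oxygen bond gets the same treatment. It ends as C9-O5 at 1.41 Å at the product end of the path. Its stretch on the way there is C9-O5 at 2.09 Å at the transition state. The forecast of 2.35 Å for C9-O5 turned out 0.26 Å too long.

Lengths alone leave open how much bonding is present at the top of the climb. Here, by bond order is meant the Wiberg bond order in the IAO basis, by charge the IAO charge, at B3LYP-D3(BJ)/def2-SVP. In those terms, the bond order of C6-C3 at the transition state, 0.52, is larger than that of C9-O5, 0.34. C6-C3 stands at 52% of its change in bond order at the transition state, and C9-O5 stands at 34% of its change in bond order. C6-C3 makes up 74% of the stretching of the two forming bonds in the imaginary mode, and C9-O5 makes up 26% of the stretching of the two forming bonds in the imaginary mode.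

The bonds already present in the partners belong in the same view. The skeleton of partner A shows a C2-C1 bond order of 1.35 at the transition state, a C6-C2 bond order of 1.40 and a C1-C9 bond order of 1.42. The carbonyl of partner B shows a C3-O5 bond order of 1.42. Putting the two new bonds on one scale, the two forming bonds have made 43% of their change in bond order on average. The blind forecast that the transition state would be central holds: the saddle point is central.

A chemist also wants to know whether electrons have moved from one partner to the other. Partner A has given up 0.25 e of charge at the transition state, and partner B has taken up 0.25 e of charge at the transition state. The frontier orbitals of the separate partners belong to the same question, and the gap from the HOMO of partner A to the LUMO of partner B at B3LYP-D3(BJ)/def2-SVP, 5.0 eV, is smaller than the gap from the HOMO of partner B to the LUMO of partner A at B3LYP-D3(BJ)/def2-SVP, 6.2 eV.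

That leaves the energy of the step. To begin with, what follows is enthalpy at ωB97M-V/def2-TZVP on geometries from B3LYP-D3(BJ)/def2-SVP in the gas phase, with each barrier counted from the separated molecules, wherever nothing else is named. Across the whole step the calculation finds a reaction energy that comes to -24.0 kcal/mol between the separate, relaxed molecules of the two sides, in enthalpy at ωB97M-V/def2-TZVP//B3LYP-D3(BJ)/def2-SVP in the gas phase. The price of bending the two partners into shape can be read separately: the 27.3 kcal/mol of electronic energy to distort partner A, the 17.3 kcal/mol of electronic energy to distort partner B and the electronic interaction energy of -21.8 kcal/mol between them add up to the barrier of 22.8 kcal/mol in electronic energy above the separated molecules at B3LYP-D3(BJ)/def2-SVP in the gas phase. Turning to the enthalpy of the climb, level after level on the same structures (the saddle point and the minima on both sides, from B3LYP-D3(BJ)/def2-SVP), the barrier in enthalpy above the separated molecules in the gas phase reads 23.9 kcal/mol at B3LYP-D3(BJ)/def2-SVP, 29.1 kcal/mol at M06-2X/6-311+G(d,p), 30.6 kcal/mol at M06-2X/def2-TZVP, 29.0 kcal/mol at ωB97X-D/6-311+G(d,p) and 30.3 kcal/mol at ωB97M-V/def2-TZVP. The blind forecast of 24.0 kcal/mol for the barrier in enthalpy above the separated molecules at ωB97M-V/def2-TZVP//B3LYP-D3(BJ)/def2-SVP in the gas phase turned out 6.3 kcal/mol too low.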